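The starting material is an allylic cyanate: a carbon bearing a tert-butyl group, a vinyl group and an oxygen that carries the cyano group. The product is an allylic isocyanate with an internal double bond next to the tert-butyl group.

`CC(C)(C)[C@H:3]([CH:4]=[CH2:5])[O:2][C:8]#[N:9]>>CC(C)(C)/[CH:3]=[CH:4]/[CH2:5][N:9]=[C:8]=[O:2]`

As drawn, N9-C5 forms and O2-C3 breaks, and the reacting atoms make a ring of six atoms at the transition state.

In e, and in the order reactant end of the path, transition state, product end, the labelled atoms bear these IAO charges, at B3LYP-D3(BJ)/def2-SVP: N9 -0.32, -0.40, -0.31; C8 0.30, 0.35, 0.49; O2 -0.30, -0.41, -0.37; C3 0.10, 0.06, -0.12; C4 -0.15, -0.17, -0.16; C5 -0.26, -0.15, -0.12.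

O2 is the oxygen that links the allylic carbon to the cyano carbon in the cyanate and ends as the terminal oxygen of the isocyanate group; the largest shift toward negative charge among the labelled atoms on the way to the transition state is O2's: 0.11 e. C5 is the terminal methylene carbon of the vinyl group, the carbon that ends up bonded to the nitrogen; on the way to the transition state C5 has become more positive by 0.11 e: the largest such shift among the labelled atoms.

Bond by bond, the Wiberg order (IAO basis, at B3LYP-D3(BJ)/def2-SVP) at the reactant end of the path, the transition state, the product end: N9-C5 0.00, 0.16, 0.98; O2-C3 0.82, 0.33, 0.00; C8-O2 1.18, 1.49, 1.87; C3-C4 1.03, 1.34, 1.92; N9-C8 2.75, 2.41, 2.00; C4-C5 1.96, 1.63, 1.02.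

The carbon-oxygen bond at the allylic carbon and the carbon-nitrogen bond at the methylene end sit on opposite sides of the allyl unit, and among the bonds that form or break the one furthest along at the transition state is O2-C3, which breaks, at 60% of its change in bond order; the one least far along is N9-C5, which forms, at 16%.

Over the bonds that form or break (N9-C5 and O2-C3), and not over those that only change their order, the synchronicity at the transition state comes to 0.42; at 1 all of them would have gone through the same share of their change in bond order.

Added up over the changing bonds that end at one atom, the Wiberg orders at the reactant end of the path, at the transition state and at the product end come to: O2 (O2-C3 and C8-O2): 2.00, 1.82, 1.87, at the transition state neither lowest nor highest by as much as 0.10; C5 (N9-C5 and C4-C5): 1.96, 1.79, 2.00, lowest at the transition state.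

For the passage of the cyanate group from the allylic carbon to the methylene end, the calculation gives a 17.6 kcal/mol barrier in electronic energy above the reactant at its lowest located minimum at ωB97M-V/def2-TZVP//B3LYP-D3(BJ)/def2-SVP in the gas phase.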